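How high is the barrier for `CC(=O)O[C:3]1=[CH:5][C:6](=O)[C@H:9]1C#N>>CC(=O)O/[C:3]([CH:5]=[C:6]=O)=[CH:9]/C#N`, and what does its transition state look like?

The forecaster reasoned that the ring double bond and the breaking sigma bond would redistribute their four electrons in a cyclic array. Let us go slowly and read the drawing with that thought in mind. The reactant holds a four-membered ring. C3 carries the acetoxy group, C9 carries the cyano group and a hydrogen, and C6 carries the carbonyl oxygen. The ring double bond lies between C3 and C5. Now compare the two sides of the arrow. C6-C9 breaks, while C6-C5 and C3-C9 each rise to a double bond and C5-C3 drops to a single bond. On the right, the chain ends in a ketene at C6, and C9 has become an alkene carbon bearing the cyano group.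

The step drawn here, read from left to right, is an electrocyclic ring opening of a cyclobutenone to a vinylketene.

Now return to the two groups, which is where the forecaster turned next. It thought of the acetoxy group as a donor on a carbon whose double bond shifts. The forecaster reasoned that the oxygen on C3 would feed electron density into the developing system and stabilize the transition state. It thought of the cyano group as an acceptor on the carbon whose sigma bond breaks. The forecaster reasoned that this group could take up the electron density developing at C9 as the bond lengthened. It judged that the pairing should lower the barrier relative to a bare cyclobutenone. The forecaster pictured C6-C9 stretched beyond its resting length, with the ring still recognizable and the termini only partly twisted. It concluded that the transition state would be central, standing midway between the closed ring and the open ketene.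

Now let us leave the forecast and ask the calculation, one item at a time: the energy, then the breaking bond, then the look of the saddle point. You need one convention to read the energies. Unless something else is named, an energy here is an electronic energy at ωB97M-V/def2-TZVP on geometries from B3LYP-D3(BJ)/def2-SVP in the gas phase, and a barrier is counted from the minimum at the reactant end of the path.

You may ask whether the surrounding medium changes the height. For acetonitrile, going from the gas phase to the SMD (solvation model based on density) continuum model of acetonitrile at B3LYP-D3(BJ)/def2-SVP, in electronic energy, moves the barrier, counted from the minimum at the reactant end of the path, by 0.7 kcal/mol, which counts as about the same. For toluene, going from the gas phase to the SMD (solvation model based on density) continuum model of toluene at B3LYP-D3(BJ)/def2-SVP, in electronic energy, moves the barrier, counted from the minimum at the reactant end of the path, by 0.7 kcal/mol, which counts as about the same.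

Then comes the choice of method, and the height you asked about stands at the end of the list. Keeping the structures of the saddle point and of the minima on both sides as B3LYP-D3(BJ)/def2-SVP gave them, the barrier in electronic energy above the minimum at the reactant end of the path in the gas phase is 18.9 kcal/mol at B3LYP-D3(BJ)/def2-SVP, 22.9 kcal/mol at M06-2X/6-31G(d), 21.5 kcal/mol at M06-2X/def2-TZVP, 24.7 kcal/mol at ωB97X-D/def2-SVP and 22.1 kcal/mol at ωB97M-V/def2-TZVP. On the height, the blind forecast of 25.0 kcal/mol for the barrier in electronic energy above the minimum at the reactant end of the path at ωB97M-V/def2-TZVP//B3LYP-D3(BJ)/def2-SVP in the gas phase was 2.9 kcal/mol too high. For the whole step, the calculation has a -1.3 kcal/mol reaction energy in electronic energy between the minima at the two ends of the path at ωB97M-V/def2-TZVP//B3LYP-D3(BJ)/def2-SVP in the gas phase.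

A saddle point must be a true one, so look at its vibrations next. The optimised structure has a single imaginary frequency of 447i cm-1.

The two ring carbons to watch now are C6 and C9. The path takes us from C6-C9 measuring 1.61 Å at the reactant end of the path to C6-C9 measuring 2.18 Å at the transition state. The forecast of 2.10 Å for C6-C9 was 0.08 Å too short, which counts as a hit.

How far has each bond come by then? By bond order is meant the Wiberg bond order in the IAO basis, by charge the IAO charge, at B3LYP-D3(BJ)/def2-SVP. C6-C9 stands at 62% of its change in bond order at the transition state. The breaking bond has a C6-C9 bond order of 0.35. The three remaining bonds on our list show a C6-C5 bond order of 1.29, a C3-C9 bond order of 1.18 and a C5-C3 bond order of 1.41. Along the path the bonds change in one stage. As for the place of the saddle point along the path, the blind forecast that the transition state would be central does not hold: the saddle point is late.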